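Which bond changes first in the reaction `c1n[c:4](C2CC2)[n:5][n:7][cH:3]1.Clc1ccc([C:8]#[CH:1])cc1>>Clc1ccc(-[c:8]2[c:4](C3CC3)nc[cH:3][cH:1]2)cc1.[N:5]#[N:7]`? The step drawn here, read from left to right, is a Diels-Alder reaction of a triazine or pyridazine with an alkyne in which dinitrogen leaves in the same kinetic step. From the saddle point the path followed at this level leads down to the aromatic ring and dinitrogen and passes the bicyclic adduct's geometry without stopping at a minimum. Partner A is `[cH:3]1cn[c:4](C2CC2)[n:5][n:7]1`, which bears C3, C4, N5 and N7, and partner B is `[CH:1]#[C:8]c1ccc(Cl)cc1`, which bears C1 and C8.

Partner A is a six-membered ring with three nitrogens. N5 and N7 are neighbours, C3 carries a hydrogen and is bonded to N7, and C4 carries the cyclopropyl group and is bonded to N5. Partner B is a terminal alkyne: C1 carries a hydrogen and C8 carries the chlorophenyl group. Two carbon-carbon bonds have to form, C3-C1 and C4-C8, and two ring bonds have to break, C3-N7 and N5-C4, which releases N5 and N7 as dinitrogen. The product ring is again six-membered, a pyridine with the cyclopropyl group and the chlorophenyl group on adjacent carbons. The hydrogen-bearing atoms pair up at one end of the new ring, and the substituted atoms pair up at the other. Do the two new bonds grow at one pace? Do the ring bonds start to give way while the new ones are still forming?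

The optimised saddle point has a single imaginary frequency of 482i cm-1 and C3-C1 at 1.92 Å and C4-C8 at 2.54 Å and C3-N7 at 1.40 Å and N5-C4 at 1.38 Å at the transition state. How far has each bond come? Bond orders are Wiberg bond orders in the IAO basis and charges are IAO charges, at B3LYP-D3(BJ)/def2-SVP. The bond order of C3-C1 at the transition state, 0.49, is larger than that of C4-C8, 0.19, and the bond order of N5-C4 at the transition state, 1.25, is larger than that of C3-N7, 1.19. Between the two leaving nitrogens there is an N7-N5 bond order of 1.60 at the transition state, and between the alkyne carbons there is a C1-C8 bond order of 2.36. The four forming and breaking bonds have made 20% of their change in bond order on average, and this is an early transition state. As for the sequence, along the path C4-C8 lags behind C3-C1, along the path C4-C8 changes before C3-N7, and along the path C3-N7 and N5-C4 change together. The path runs in two stages through a single transition state, with no minimum between them.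

Which partner gives electrons? Partner B has given up 0.04 e of charge at the transition state, and partner A has taken up 0.04 e of charge at the transition state. In the frontier orbitals, the gap from the HOMO of partner A to the LUMO of partner B at B3LYP-D3(BJ)/def2-SVP, 5.0 eV, is larger than the gap from the HOMO of partner B to the LUMO of partner A at B3LYP-D3(BJ)/def2-SVP, 4.5 eV.

How high is the pass? Unless something else is named, barriers are counted from the separated molecules and given in free energy (low modes after Grimme, 1 atm), in the gas phase, at ωB97M-V/def2-TZVP//B3LYP-D3(BJ)/def2-SVP. The calculation gives a barrier of 39.6 kcal/mol at ωB97M-V/def2-TZVP//B3LYP-D3(BJ)/def2-SVP in the gas phase, in free energy (low modes after Grimme, 1 atm), above the separated molecules. What does it cost, in electronic energy, to bend each partner into shape, and what comes back from their contact? The 21.1 kcal/mol of electronic energy to distort partner A, the 12.5 kcal/mol of electronic energy to distort partner B and the electronic interaction energy of -14.8 kcal/mol between them add up to the barrier of 18.8 kcal/mol in electronic energy above the separated molecules at B3LYP-D3(BJ)/def2-SVP in the gas phase. Where does the step end? It ends with a -93.5 kcal/mol reaction energy at ωB97M-V/def2-TZVP//B3LYP-D3(BJ)/def2-SVP in the gas phase, in free energy (low modes after Grimme, 1 atm), between the separate, relaxed molecules of the two sides.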